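`CC[C@@H:6]([CH2:8]C(F)F)[O:2][C:1](SC)=[S:7]`

Bonds to keep an eye on, H8-S7, H8-C8 and C6-O2, all in this one reaction: `CC[C@@H:6]([CH2:8]C(F)F)[O:2][C:1](SC)=[S:7]>>CC/[CH:6]=[CH:8]\C(F)F.CS[C:1](=[O:2])[SH:7]`. The step drawn here, read from left to right, is a Chugaev elimination. Left side: one molecule, a xanthate ester. C6 is a stereocentre and carries a hydrogen, an ethyl group, O2 and C8. C8 is a methylene carbon, H8 being one of its two hydrogens, and its remaining substituent is a difluoromethyl group. O2 links C6 to C1, and C1 has a methylthio group and a double bond to S7. Right side: two molecules. One is an alkene with the ethyl group on C6 and the difluoromethyl group on C8, these two groups drawn cis across the double bond. The other is a dithiocarbonate half ester: C1 with a methylthio group, a double bond to O2 and a single bond to S7, with a thiol group at S7. Note for later: H8-S7 is the new bond, and H8-C8 and C6-O2 are gone. C8-C6 rises to a double bond, O2-C1 rises to a double bond, and C1-S7 drops to a single bond. At the transition state the reacting atoms H8, S7, C1, O2, C6 and C8 form a ring of six atoms. The comparison is of electronic energies in the gas phase; reaction energies are differences between the separate, relaxed molecules of the two sides; the geometries come from B3LYP-D3(BJ)/def2-SVP and stay the same at both levels. From M06-2X/def2-TZVP to ωB97M-V/def2-TZVP this step's reaction energy goes from 16.3 kcal/mol to 15.4 kcal/mol: a shift of -0.9 kcal/mol. Within the class, over 224 counted steps, the same change of level shifts the reaction energy by -0.8 kcal/mol in the median, by -1.3 kcal/mol to -0.3 kcal/mol in eight of ten; this step, one of those counted, lies inside that span. For a further step in this class, the estimate of the reaction energy at ωB97M-V/def2-TZVP is the value at M06-2X/def2-TZVP less 0.8 kcal/mol, usually to within 0.5 kcal/mol, that span's farthest reach from its median; it is the shift's spread that the margin measures: how near either level comes to the true value is another matter; a margin of more than half the median (0.5 kcal/mol on 0.8 kcal/mol) leaves the sign of the shift settled in eight cases of ten and its size open between -1.3 kcal/mol and -0.3 kcal/mol: what carries over is which way, not how far. Applied to this step, the rule turns 16.3 kcal/mol into 15.5 kcal/mol (less 0.8 kcal/mol); at ωB97M-V/def2-TZVP the calculation gives 15.4 kcal/mol; the two values lie 0.1 kcal/mol apart, inside the margin; if the 0.8 kcal/mol is left out, the gap comes to 0.9 kcal/mol.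

How often such an estimate holds was counted on some computed cases of the class; for further cases it may hold less often.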